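Look at the ring of `C[C:1]1=[C:9](c2ccccc2Cl)[CH2:5][C:4](=[O:6])[CH2:7]1`. It has five atoms: C1, C9, C5, C4 and C7. C1 carries a methyl group, and C9 carries a phenyl ring with a chlorine ortho to the point of attachment. Between these two carbons runs the ring double bond. C5 is a methylene carbon joined to C9, C7 is a methylene carbon joined to C1, and both are bonded to the carbonyl carbon C4, which bears O6. Now you can read the whole step: `C[C:1]1=[C:9](c2ccccc2Cl)[CH2:5][C:4](=[O:6])[CH2:7]1>>C[C:1]([C:9](c1ccccc1Cl)=[CH2:5])=[CH2:7].[C-:4]#[O+:6]`. The step drawn here, read from left to right, is a cheletropic loss of carbon monoxide from a cyclic ketone to a diene. What must change? C5-C4 breaks and C7-C4 breaks. C5-C9 rises to a double bond, C1-C7 rises to a double bond, C9-C1 drops to a single bond, and C4-O6 rises to a triple bond. C4 and O6 go off as carbon monoxide.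

What would you expect from these structures alone? The forecaster reasoned that the cost would be the rupture of two carbon-carbon single bonds. It argued that the incipient pi system would pay back only part of that cost. It expected the substituents to lower the barrier only modestly because the ortho chlorine would twist the aryl ring. The forecaster expected C5-C4 to lengthen ahead of C7-C4. It reasoned, mistakenly, that the allylic character developing at C5 and C9 would spread onto the aryl ring, whereas C7-C4 would gain less beside the methyl-bearing C1; in fact C9 is the middle carbon of that allyl unit, so a charge or radical at C5 would spread to C1 and not onto the aryl ring. The whole change should still run as one concerted stage through one transition state. The forecaster expected a small overall energy change, so the transition state should lie central.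

Now walk along the path. What follows is electronic energy at B3LYP-D3(BJ)/def2-SVP in the gas phase wherever nothing else is named, with each barrier counted from the minimum at the reactant end of the path. Bond orders are Wiberg bond orders in the IAO basis. Keep your eye on C5-C4 and C7-C4: at 1% of the stretch of the path in which the bonds change the electronic energy at B3LYP-D3(BJ)/def2-SVP in the gas phase is 19.4 kcal/mol above the minimum at the reactant end of the path, with C5-C4 at 1.57 Å (bond order 0.92), C7-C4 at 1.60 Å (0.90).

Where does the transition state lie? The transition state comes at 51% of the stretch of the path in which the bonds change. The blind forecast that the transition state would be central holds: judged by how far the bond changes have come, the transition state is central.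

And how high is the barrier? The calculation finds a 55.1 kcal/mol barrier in electronic energy above the minimum at the reactant end of the path at B3LYP-D3(BJ)/def2-SVP in the gas phase. Beside it stands a 57.5 kcal/mol barrier in electronic energy above the minimum at the reactant end of the path at ωB97M-V/def2-TZVP//B3LYP-D3(BJ)/def2-SVP in the gas phase. For the height of the climb, the blind forecast of 46.0 kcal/mol for the barrier in electronic energy above the minimum at the reactant end of the path at B3LYP-D3(BJ)/def2-SVP in the gas phase came out 9.1 kcal/mol too low.

Do C5-C4 and C7-C4 change one after the other? C5-C4 reaches half of its change at 48% of the stretch of the path in which the bonds change, and C7-C4 reaches half of its change at 45% of that stretch. Look at the saddle point: C7-C4 and C5-C4 are about equally far along at the transition state. Turning to the sequence, the blind forecast that C5-C4 would change before C7-C4 along the path stays open: the calculation does not settle it. The forecast that the path would run in one stage holds: along the path the bonds change in one stage.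

Back to C5-C4 and C7-C4: at 99% of the stretch of the path in which the bonds change the electronic energy at B3LYP-D3(BJ)/def2-SVP in the gas phase is 37.8 kcal/mol above the minimum at the reactant end of the path, with C5-C4 at 2.66 Å (bond order 0.06), C7-C4 at 2.70 Å (0.05). At 99% of that stretch the path is not yet at its end: the energy there lies 6.9 kcal/mol above the minimum at the product end of the path. The calculation gives a reaction energy of 30.9 kcal/mol in electronic energy between the minima at the two ends of the path at B3LYP-D3(BJ)/def2-SVP in the gas phase. At this level, the overall energy change is larger than the forecaster expected. This step's reaction energy is better taken from ωB97M-V/def2-TZVP, which on the same geometries gives +26.4 kcal/mol.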